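I look at the drawn molecules before anything else. The azide is `N#Cc1cccc([N:7]=[N+:3]=[N-:8])c1`. N7 carries the aryl ring, and that ring has a cyano group in the meta position. N3 sits in the middle of the chain. N8 is the terminal nitrogen, with no group on it. The alkene is `CO[C:9](C)=[CH2:6]`. C9 carries a methoxy group and a methyl group. C6 is a plain methylene end with two hydrogens. So each molecule has one substituted end and one bare end.

I see two ways to join them. I write out the substituted carbon at substituted nitrogen path: `N#Cc1cccc([N:7]=[N+:3]=[N-:8])c1.CO[C:9](C)=[CH2:6]>>CO[C@@:9]1(C)[N:7](c2cccc(C#N)c2)[N:3]=[N:8][CH2:6]1`. Here N7-C9 forms and N8-C6 forms. In the same step C9-C6 and N7-N3 each drop to a single bond. The new ring holds five atoms, and the aryl-bearing nitrogen sits right beside C9, the carbon with the methoxy and methyl groups.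

Now I swap the ends for the substituted carbon at terminal nitrogen path: `N#Cc1cccc([N:7]=[N+:3]=[N-:8])c1.CO[C:9](C)=[CH2:6]>>CO[C@@:9]1(C)[N:8]=[N:3][N:7](c2cccc(C#N)c2)[CH2:6]1`. Here N7-C6 forms and N8-C9 forms. In the same step C6-C9 and N7-N3 each drop to a single bond. The ring again holds five atoms. This time the aryl-bearing nitrogen has the methylene carbon beside it, and C9 ends up on the nitrogen that carries no group.

What would the drawings alone suggest? The forecaster reasoned that the oxygen lone pair would push electron density onto C6. It reasoned that C9 would be the electron-poor end. The forecaster argued that the cyano-bearing aryl ring would make the azide an electron-poor dipole. It expected the azide's lowest unoccupied orbital to have its largest coefficient on N8. The forecaster reasoned that the best match would put C6 on N8 and C9 on N7. The forecaster mistakenly thought that the other joining would force the methyl and methoxy groups against the aryl ring on N7, when it is the joining of C9 to N7 that puts them beside that ring. The forecaster expected that the substituted carbon at substituted nitrogen path would have the lower barrier. The forecaster judged that the gap between the two barriers would be a clear one.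

The level is ωB97M-V/def2-TZVP//B3LYP-D3(BJ)/def2-SVP in the gas phase, the energies are given in electronic energy and a barrier is counted from the separated molecules, unless something else is named. On the order of the two barriers, the blind forecast that the substituted carbon at substituted nitrogen path would have the lower barrier holds: the barrier in electronic energy above the separated molecules at ωB97M-V/def2-TZVP//B3LYP-D3(BJ)/def2-SVP in the gas phase on the substituted carbon at terminal nitrogen path, 26.5 kcal/mol, is higher than that on the substituted carbon at substituted nitrogen path, 18.3 kcal/mol. The blind forecast of 5.0 kcal/mol for the gap by which the substituted carbon at substituted nitrogen path would lie below the other, both barriers taken in electronic energy above the separated molecules at ωB97M-V/def2-TZVP//B3LYP-D3(BJ)/def2-SVP in the gas phase, came out 3.2 kcal/mol too small.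

Those are heights. I want the geometry behind them. I fix one convention now: the bond orders are of Wiberg's kind, in the IAO basis, at B3LYP-D3(BJ)/def2-SVP.

I begin at the saddle point where C9 meets N7. The optimised structure has 2.34 Å for N7-C9 and 2.03 Å for N8-C6 at the transition state of the substituted carbon at substituted nitrogen path. How far has each bond come? N7-C9 has made 21% of its change in bond order, and N8-C6 has made 44% of its change in bond order. N8-C6 is further along than N7-C9 at the transition state of the substituted carbon at substituted nitrogen path.

I commit to that and cross over to the saddle point where C9 meets N8. The computed structure shows 2.15 Å for N7-C6 and 2.18 Å for N8-C9 at the transition state of the substituted carbon at terminal nitrogen path. Here N7-C6 has made 34% of its change in bond order, and N8-C9 has made 34% of its change in bond order. The transition state is early in both paths.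

I have both saddle points now. I put them on one scale. The barrier in electronic energy above the separated molecules at ωB97M-V/def2-TZVP//B3LYP-D3(BJ)/def2-SVP in the gas phase of the substituted carbon at terminal nitrogen path lies 8.2 kcal/mol above that of the substituted carbon at substituted nitrogen path. The substituted carbon at substituted nitrogen path is favoured over the substituted carbon at terminal nitrogen path, of the paths computed.

What about the products? Each is a five-membered ring built from the same atoms, joined in a different sequence. The reaction energy in electronic energy between the separate, relaxed molecules of the two sides at ωB97M-V/def2-TZVP//B3LYP-D3(BJ)/def2-SVP in the gas phase on the substituted carbon at terminal nitrogen path, -28.9 kcal/mol, is higher than that on the substituted carbon at substituted nitrogen path, -31.1 kcal/mol.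

One last look at the barriers. The barrier in electronic energy above the separated molecules at B3LYP-D3(BJ)/def2-SVP in the gas phase on the substituted carbon at substituted nitrogen path, 10.8 kcal/mol, is lower than that on the substituted carbon at terminal nitrogen path, 19.3 kcal/mol.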